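Here is the drawing, and with it the first thought of anybody who has nothing else to go on: `c1cc([B:5](c2ccncc2)[CH2:2][C:8]#[N:9])ccn1>>c1cc([B:5](c2ccncc2)[N:9]=[C:8]=[CH2:2])ccn1`. The forecaster reasoned that everything here should hang on the vacant orbital of boron.

Read the two sides with me. On the left, B5 is bonded to C2, the methylene carbon, and C2 carries the cyano group, made of C8 and N9. On the right, B5 is bonded to N9, and the chain of C2, C8 and N9 runs through two double bonds. Boron keeps both of its pyridyl rings. What has to change? B5-N9 forms and B5-C2 breaks, while C2-C8 gains double-bond character and the C8-N9 triple bond drops to a double bond. The step drawn here, read from left to right, is a 1,3 shift of boron from carbon to nitrogen in alpha-boryl nitriles.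

What would you make of this with only the drawing in hand? The forecaster pictured the pi system of the nitrile feeding density into the vacant orbital of boron while the bond to C2 would let go. It reasoned that the two pyridyl rings would draw density from boron and sharpen its Lewis acidity. A sharper boron should take a firmer hold on N9 and should bring the barrier down. Pi donation from the rings into the vacant orbital was thought to be a mild counter effect.

And the energy balance? The forecaster assumed that turning a nitrile into the product on the right would cost energy. It concluded that the product should lie above the reactant. It inferred that the transition state should resemble the product. The forecaster expected a late transition state. What should that mean for the distances? At the saddle point, B5-C2 should be stretched a good deal, and B5-N9 should be fairly short by then. The forecaster concluded with a figure for the barrier that should cover both the cost of the shift and the help from boron.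

Now to the calculation. How high is the climb? Start from the convention: unless something else is named, barriers are counted from the reactant at its lowest located minimum and given in electronic energy, in the gas phase, at ωB97M-V/def2-TZVP//B3LYP-D3(BJ)/def2-SVP. With one continuum around the molecule, going from the gas phase to the SMD (solvation model based on density) continuum model of toluene at B3LYP-D3(BJ)/def2-SVP, in electronic energy, moves the barrier, counted from the reactant at its lowest located minimum, by 0.4 kcal/mol: the two values count as about the same. With a second continuum around it, going from the gas phase to the SMD (solvation model based on density) continuum model of acetonitrile at B3LYP-D3(BJ)/def2-SVP, in electronic energy, raises the barrier, counted from the reactant at its lowest located minimum, by 1.6 kcal/mol. Now the comparison across methods: one set of structures, the saddle point and the minima on both sides as optimised at B3LYP-D3(BJ)/def2-SVP, gives a barrier in electronic energy above the reactant at its lowest located minimum in the gas phase of 25.4 kcal/mol at B3LYP-D3(BJ)/def2-SVP, 22.1 kcal/mol at M06-2X/6-31G(d), 24.9 kcal/mol at ωB97X-D/def2-SVP, 26.1 kcal/mol at ωB97X-D/def2-TZVP and 24.3 kcal/mol at ωB97M-V/def2-TZVP. For the height of the barrier, the blind forecast of 25.0 kcal/mol for the barrier in electronic energy above the reactant at its lowest located minimum at ωB97M-V/def2-TZVP//B3LYP-D3(BJ)/def2-SVP in the gas phase proved 0.7 kcal/mol too high, which counts as a hit.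

Next, the geometry. Take the bond to carbon, the one that has to break: the path opens with a B5-C2 distance of 1.60 Å at the reactant end of the path, and the saddle point has a B5-C2 distance of 2.07 Å at the transition state. The forecast of 2.00 Å for B5-C2 proved 0.07 Å too short, which counts as a hit.

What about the bond to nitrogen, the one that has to form? The path closes with a B5-N9 distance of 1.40 Å at the product end of the path, and the saddle point has a B5-N9 distance of 1.69 Å at the transition state. On this distance, the forecast of 1.85 Å for B5-N9 proved 0.16 Å too long.

How far have the bonds come by then? To talk about that you need the definitions: charges are IAO charges and bond orders are Wiberg bond orders in the IAO basis, at B3LYP-D3(BJ)/def2-SVP. The two bonds at boron show a bond order of 0.62 for B5-N9 at the transition state and a bond order of 0.44 for B5-C2. Along the chain, the saddle point has a bond order of 1.39 for C2-C8 and a bond order of 2.19 for C8-N9.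

And the atoms? The path opens with B5 with a charge of 0.30 e at the reactant end of the path, and the saddle point has B5 with a charge of 0.29 e at the transition state. At the methylene end, the path opens with C2 with a charge of -0.41 e at the reactant end of the path, and the saddle point has C2 with a charge of -0.35 e at the transition state. At the nitrogen, the path opens with N9 with a charge of -0.24 e at the reactant end of the path, and the saddle point has N9 with a charge of -0.24 e at the transition state.

Put the bond orders on a scale from one end of the path to the other. B5-N9 has covered 48% of the way to its product bond order, and B5-C2 has covered 61% of the way to its product bond order. What does the whole path look like? Along the path the bonds change in one stage. Where, then, does the saddle point stand? The two forming and breaking bonds have made 55% of their change in bond order on average at the transition state. The blind forecast that the transition state would be late does not hold: this is a central transition state.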